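Student: People quote several different barriers for one and the same saddle point, so which of them is "the barrier"?

Tutor: Let us take a real step and go through it slowly, beginning with what the drawing tells us. `[CH:7]#[CH:8].Fc1c(F)c(F)c([S:6][OH:1])c(F)c1F>>Fc1c(F)c(F)c([S@@:6]([CH:8]=[CH2:7])=[O:1])c(F)c1F` On the left stand two molecules. One is ethyne, with C7 and C8 joined by a triple bond and one hydrogen on each carbon. The other has a benzene ring carrying five fluorine atoms, and the sixth ring position holds S6. S6 bears O1, and O1 bears H1, so the reacting end of this molecule is a chain of sulfur, oxygen and hydrogen. On the right all of this is one molecule. S6 keeps its ring and its O1, and it now also holds C8. H1 has left O1 and stands on C7. Reading the labels in that way, two bonds form, C7-H1 and C8-S6, and O1-H1 breaks. C7-C8 is drawn triple on the left and double on the right, and S6-O1 is drawn single on the left and double on the right.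

The step drawn here, read from left to right, is a syn addition of a sulfenic acid to an alkyne over five centres, giving the vinyl sulfoxide.

That drawing leaves three things open. How high is the saddle point of this step above its starting molecules? Does that height stay put when the method of calculation changes on the same geometries? And where does the step end?

A barrier becomes a usable number only once its terms are named, so we name them now. The level is ωB97M-V/def2-TZVP//B3LYP-D3(BJ)/def2-SVP in the gas phase, the energies are given in electronic energy and a barrier is counted from the separated molecules, unless something else is named. On those terms the calculation gives this step a 17.3 kcal/mol barrier in electronic energy above the separated molecules at ωB97M-V/def2-TZVP//B3LYP-D3(BJ)/def2-SVP in the gas phase.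

That is one answer to your question. Other values exist for the very same saddle point, and here is where your several numbers begin. The geometries stay as they are, and only the method used for the energy changes. Keeping the structures of the saddle point and of the minima on both sides as B3LYP-D3(BJ)/def2-SVP gave them, the barrier in electronic energy above the separated molecules in the gas phase is 11.4 kcal/mol at B3LYP-D3(BJ)/def2-SVP, 20.6 kcal/mol at M06-2X/6-311+G(d,p), 17.8 kcal/mol at M06-2X/def2-TZVP and 17.3 kcal/mol at ωB97M-V/def2-TZVP. Each of them belongs to one and the same saddle point.

You can also read them as differences against the method that produced the geometries. With B3LYP-D3(BJ)/def2-SVP as the reference, M06-2X/6-311+G(d,p)//B3LYP-D3(BJ)/def2-SVP gives a barrier, counted from the separated molecules, that is 9.2 kcal/mol higher, in electronic energy in the gas phase. Beside it, with B3LYP-D3(BJ)/def2-SVP as the reference, M06-2X/def2-TZVP//B3LYP-D3(BJ)/def2-SVP gives a barrier, counted from the separated molecules, that is 6.4 kcal/mol higher, in electronic energy in the gas phase.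

One further thing varies in these calculations, the medium, and there the comparison stays at the geometry's own level. Take one solvent, treated by two continuum models. At B3LYP-D3(BJ)/def2-SVP, in electronic energy, a conductor-like polarizable continuum model of acetonitrile in place of the gas phase raises the barrier, counted from the separated molecules, by 2.6 kcal/mol. With the second model for that solvent, at B3LYP-D3(BJ)/def2-SVP, in electronic energy, the SMD (solvation model based on density) continuum model of acetonitrile in place of the gas phase raises the barrier, counted from the separated molecules, by 2.0 kcal/mol. Now take the other solvent, again by two models. At B3LYP-D3(BJ)/def2-SVP, in electronic energy, a conductor-like polarizable continuum model of toluene in place of the gas phase raises the barrier, counted from the separated molecules, by 1.6 kcal/mol. With its second model, at B3LYP-D3(BJ)/def2-SVP, in electronic energy, the SMD (solvation model based on density) continuum model of toluene in place of the gas phase moves the barrier, counted from the separated molecules, by 0.8 kcal/mol: the two values count as about the same.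

Now look at the other end of the path, the vinyl sulfoxide on the right of the drawing. The path ends with a -16.7 kcal/mol reaction energy in electronic energy between the minima at the two ends of the path at B3LYP-D3(BJ)/def2-SVP in the gas phase. The step has a -22.3 kcal/mol reaction energy in electronic energy between the minima at the two ends of the path at ωB97M-V/def2-TZVP//B3LYP-D3(BJ)/def2-SVP in the gas phase.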